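The bonds to be made and broken in `c12ccccc1[C@H]([OH:4])[C@H](Cc1c(O)oc3ccccc3c1=O)C(O2)=O.[n+:7]1([C:9](=O)C)ccc(cc1)N(C)C.C(C)(C)C([O-:3])=O>>c1c2oc(O)c(c(=O)c2ccc1)C[C@H]1[C@@H]([O:4][C:9](=O)C)c2ccccc2OC1=O.[OH:3]C(=O)C(C)C.N(C)(c1cc[n:7]cc1)C` are these: O4-C9 forms, H4-O3 forms, C9-N7 breaks and O4-H4 breaks.

The drawing shows an acyl transfer from an acyl pyridinium ion to an alcohol, with a carboxylate taking the proton.

The drawn structures fix the surroundings of each reacting atom. The substrate carries a six-membered lactone ring fused to a benzene ring. One carbon of that lactone ring bears a hydroxyl group, and O4 and H4 are the oxygen and hydrogen of this group. On one side, the carbon bearing O4 is bonded to the benzene ring. On the other side, its neighbouring ring carbon bears a methylene link to a second fused ring system, which has a hydroxyl group of its own that carries no label. C9 is the carbonyl carbon of the acetyl group, bonded in the reactant to N7, the ring nitrogen of the acetyl dimethylaminopyridinium. That ion bears the formal positive charge, and its dimethylamino group stands on the ring carbon opposite N7. O3 is an oxygen of the isobutyrate, which bears the formal negative charge. On the product side, O4 bears the acetyl group, O3 bears the former H4 in the neutral acid, and N7 is the nitrogen of neutral dimethylaminopyridine.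

The drawings show connectivity and formal charge; they leave the geometry and the energy of the transition state open. For the bonding there, bond orders are Wiberg values, taken from GFN2-xTB. How long are the changing bonds at the saddle point? How is C9 bonded to O4 and to N7 there, and how is H4 shared between O4 and O3?

The optimised structure has 1.91 Å for O4-C9 and 1.14 Å for H4-O3 and 1.53 Å for C9-N7 and 1.28 Å for O4-H4 at the saddle point. For the bonds that break, the reference values are C9-N7 at 1.46 Å at the reactant end and O4-H4 at 1.00 Å at the reactant end. For the bonds that form, the reference values are O4-C9 at 1.37 Å at the path's product end and H4-O3 at 0.98 Å at the product end. At C9 the calculation yields an O4-C9 bond order of 0.35 at the saddle point and a C9-N7 bond order of 0.82. H4 carries an O4-H4 bond order of 0.31 and an H4-O3 bond order of 0.52.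

What remains open is the energy: what is the barrier, and where does the step finish? The origin of both geometries and energies is a neural network potential named OrbMol v2. The potential was trained to match ωB97M-V with def2-TZVPD. A small network taught on related steps at the potential's target DFT level corrected each electronic energy. On the energetics, gas-phase electronic energy is meant, counted from the minimum at the start of the path; at the start of the path the molecules lie together as a single complex. The computation returns a 12.5 kcal/mol barrier for this step. The energy balance of the step comes out as a reaction energy of -4.8 kcal/mol, from start to end of the path, where the products lie together as one complex. The barrier starts from a single conformer and arrangement of the partners, and a lower one may exist. Zero-point energy is left out of the electronic energies, and a hydrogen moves in this step. At the end of this path the pyridine has left the carbon; a shallow tetrahedral adduct on the way is not ruled out at the reference level.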